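The reactant `N#Cc1ccc(N2C[C:5](=[O+:4][O-:8])C2)cc1` is built around a four-membered ring of three carbons and one nitrogen. The ring nitrogen carries a phenyl group, and the para position of that phenyl group bears the cyano group. Across the ring from the nitrogen stands C5, whose two ring neighbours are methylene groups. Outside the ring, C5 is doubly bonded to O4. O4 carries a formal positive charge and is singly bonded to the terminal O8, which carries a formal negative charge. The reacting atoms are this chain of three, C5, O4 and O8, and the atoms next to the chain are the two methylene carbons.

With labels, the reaction as drawn is `N#Cc1ccc(N2C[C:5](=[O+:4][O-:8])C2)cc1>>N#Cc1ccc(N2C[C:5]3(C2)[O:4][O:8]3)cc1`. The step drawn here, read from left to right, is a closure of a carbonyl oxide to a dioxirane. One new bond is drawn: C5-O8 forms, and C5-O4 drops to a single bond. In the drawn product `N#Cc1ccc(N2C[C:5]3(C2)[O:4][O:8]3)cc1`, C5 is bonded to O4, to O8 and to its two methylene neighbours, and both formal charges are gone. C5 thus becomes the atom shared by the old ring and the new one.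

The drawing leaves open the energy of this change and the place of the transition state along the path. Throughout, unless the sentence names something else, read every energy as electronic energy at B3LYP-D3(BJ)/def2-SVP in the gas phase and every barrier as measured from the minimum at the reactant end of the path. For the bonds, the bond orders are of Wiberg's kind, in the IAO basis. The path runs in one stage.

How high is the barrier to closing C5-O8? The climb comes out as a barrier of 19.0 kcal/mol in electronic energy above the minimum at the reactant end of the path at B3LYP-D3(BJ)/def2-SVP in the gas phase, with a barrier of 16.0 kcal/mol in electronic energy above the minimum at the reactant end of the path at ωB97M-V/def2-TZVP//B3LYP-D3(BJ)/def2-SVP in the gas phase beside it. Where does the transition state lie along the stretch in which the bonds change? 5% of the stretch of the path in which the bonds change lies before the transition state. How far has the bond change come at the transition state? Judged by how far the bond change has come at the transition state, 10% (under 40% early, over 60% late), the transition state is early; the per cent of the stretch says where it lies on the way, which is another measure.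

The bond to watch is C5-O8, and at 3% of the stretch of the path in which the bonds change, the electronic energy at B3LYP-D3(BJ)/def2-SVP in the gas phase is 18.9 kcal/mol above the minimum at the reactant end of the path, with C5-O8 at 1.98 Å (bond order 0.36). Where along the stretch does C5-O8 reach the midpoint of its change? C5-O8 reaches half of its change at 40% of the stretch of the path in which the bonds change. What do C5-O8 and the energy look like at the close of the stretch? At 100% of the stretch of the path in which the bonds change, the electronic energy at B3LYP-D3(BJ)/def2-SVP in the gas phase is 12.7 kcal/mol below the minimum at the reactant end of the path, with C5-O8 at 1.44 Å (bond order 0.92). The path goes on beyond the point at 100% of that stretch: the energy there is still 12.8 kcal/mol above the minimum at the product end of the path. The step as a whole carries a reaction energy of -25.5 kcal/mol in electronic energy between the minima at the two ends of the path at B3LYP-D3(BJ)/def2-SVP in the gas phase.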